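In `C/[N+:9]([CH2-:3])=[CH:7]/C#N.C[C:8](C#N)=[CH2:1]>>C[N:9]1[CH2:3][C@:8](C)(C#N)[CH2:1][C@@H:7]1C#N`, the bonds that have to be made are C7-C1 and C3-C8, and none has to be broken. As drawn, from left to right, this step is a 1,3-dipolar cycloaddition of an azomethine ylide to an alkene.

The ylide supplies three atoms of the chain, C3, N9 and C7, with N9 in the middle. N9 bears a methyl group and a formal positive charge, and it is joined by a single bond to C3 and by a double bond to C7. C3 is a methylene end with a formal negative charge. C7 carries one hydrogen and a cyano group. The alkene supplies two atoms, C1 and C8, joined by a double bond. C1 is a methylene end with two hydrogens, and C8 carries a methyl group and a cyano group and has no hydrogen.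

The labels fix how the ends pair up: the methylene end C3 of the ylide meets C8, the substituted carbon of the alkene, and C7, the ylide carbon with the cyano group, meets the methylene end C1. The C1-C8 double bond drops to a single bond, and so does the C7-N9 double bond. The two cyano groups and the two methyl groups take no part in the bond changes as drawn.

The product is a neutral five-membered ring of N9, C3, C8, C1 and C7. In it, N9 keeps its methyl group and carries no formal charge, C8 has four carbon neighbours, and C7 has its hydrogen and cyano group. C7 and C8 are drawn as stereocentres.

The geometries come from B3LYP-D3(BJ)/def2-SVP; the barriers, electronic energies in the gas phase, count from the complex of the two partners. This step's numbers are for its exo transition state. The two molecules first bind to a complex that lies 5.4 kcal/mol below them at M06-2X/def2-TZVP; from the separated molecules the saddle point stands at 2.7 kcal/mol: the barriers here count from the complex, where the climb starts. The barrier of this step: 8.1 kcal/mol at M06-2X/def2-TZVP; 7.7 kcal/mol at ωB97M-V/def2-TZVP; the move, -0.4 kcal/mol. Eight of ten of the 308 steps of its class computed alike show a move between -0.6 kcal/mol and +0.2 kcal/mol, with a median of -0.3 kcal/mol: this step lies inside that span. Between M06-2X/def2-TZVP and ωB97M-V/def2-TZVP the class's median move is small, -0.3 kcal/mol: on a next step of this class computed alike it is the allowance that counts: 0.5 kcal/mol around the barrier at M06-2X/def2-TZVP with the median added, as in eight of ten or more of these steps. For this step the sum is 7.8 kcal/mol and the barrier at ωB97M-V/def2-TZVP 7.7 kcal/mol: 0.1 kcal/mol apart, within the allowance; taken as it is, the barrier at M06-2X/def2-TZVP misses that at ωB97M-V/def2-TZVP by 0.4 kcal/mol; this step is one of the 308 steps counted.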